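Read the groups off the drawing of the step: `C[C@@H:1]1[CH:4]=[C:6](C2CCC2)[CH2:5][C:7](=O)[O:9]1>>C/[CH:1]=[CH:4]\[C:6](C1CCC1)=[CH2:5].O=[C:7]=[O:9]`. As drawn, from left to right, this step is a retro-hetero-Diels-Alder loss of carbon dioxide from a 3,6-dihydro-2-pyranone to a diene.

On the left stands one molecule, `C[C@@H:1]1[CH:4]=[C:6](C2CCC2)[CH2:5][C:7](=O)[O:9]1`, a six-membered ring of five carbons and one oxygen. A methyl group sits on C1, a stereocentre that is bonded to the ring oxygen O9. A cyclobutyl group sits on C6, one end of the ring's double bond C6-C4. C5 is a methylene carbon, and its neighbour C7 is the carbonyl carbon of the ester group, bonded to O9 in the ring. On the right stand two molecules. One is the diene `C=C(/C=C\C)C1CCC1`. The other is carbon dioxide, `O=[C:7]=[O:9]`, made up of C7, O9 and the carbonyl oxygen.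

Two bonds break: C5-C7 and C1-O9. Between atoms that are unbonded on the left, no bond forms. C5-C6 rises to a double bond, and C5 becomes a methylene end of the diene, beside the cyclobutyl group on C6. C4-C1 rises to a double bond, drawn cis, with the methyl group on C1 and C6 on the same side. O9-C7 rises to a double bond in carbon dioxide. C6-C4 drops to a single bond, the link between the two double bonds of the diene. The stereocentre at C1 is gone on the product side.

The geometries, the harmonic frequencies and the energies all come from one level, B3LYP-D3(BJ)/def2-SVP in the gas phase; in this class one molecule becomes two; both reaction energies are differences between the separate, relaxed molecules of the two sides, product side less reactant side. This step's reaction energy is 7.7 kcal/mol in electronic energy and 4.1 kcal/mol with zero-point energy: a correction of -3.6 kcal/mol. Zero-point energy is what vibrations hold even at absolute zero; one molecule ends as two, so some vibrations have turned into free motion, and the product side holds less zero-point energy. Class aside, over 8,144 computed steps in which one molecule becomes two, none larger than 24 non-hydrogen atoms, the corrections centre on a median of -3.8 kcal/mol, with four in five between -5.0 kcal/mol and -2.4 kcal/mol; without a class to go by, the estimate is the electronic reaction energy less 3.8 kcal/mol, give or take 1.4 kcal/mol. In this one class 492 steps are counted: median correction -3.6 kcal/mol, four fifths of them between -3.9 kcal/mol and -3.3 kcal/mol; this step's own correction lies inside that range. On a further step of the class the estimate of the reaction energy with zero-point energy is its electronic reaction energy less 3.6 kcal/mol, give or take 0.3 kcal/mol (how far that range reaches from its median); both margins are on the correction between the two kinds of energy, neither on the level's own error. For this step the coarser estimate is 3.9 kcal/mol, the computed value 4.1 kcal/mol: 0.2 kcal/mol away, inside the coarser rule's margin of 1.4 kcal/mol. With the class's median, 7.7 kcal/mol less 3.6 kcal/mol, the estimate for this step, 4.1 kcal/mol, meets the computed value to the tenth; of the two the class's rule lands nearer.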